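Student: I have this azide on a pyridine ring and it closes up on the ring nitrogen; which bonds change, and how high is the way across?

Tutor: Let us start with the bonds to be made and broken, which can be read off the labelled drawing: `CC(=O)c1ccc(-c2cc[n:3][c:5]([N:6]=[N+:2]=[N-:8])c2)cc1>>CC(=O)c1ccc(-c2cc[n:3]3[c:5](c2)[n:6][n:2][n:8]3)cc1`. N3-N8 has to form, and it is the one new bond. No bond has to break outright. N3 is the ring nitrogen of the pyridine. N8 is the terminal nitrogen of the azide chain, which runs from C5 through N6 and N2. C5 is bonded to N3 in the ring, so the two ends of the new connection are already linked through that chain. The bond orders are of Wiberg's kind, in the IAO basis. In those terms, the calculation has the order of C5-N6 going up and the order of N2-N8 going down. The acetylphenyl group carries no label, and it stands on neither list of changing bonds. In the drawn product, a new five-membered ring shares an edge with the six-membered ring.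

As drawn, from left to right, this step is an azide-tetrazole ring closure.

Three things are open here: the number of stages, the place of the transition state on the path, and its height. To follow the path we need a common footing: energies are given in electronic energy at B3LYP-D3(BJ)/def2-SVP in the gas phase, unless something else is named, and a barrier is counted from the minimum at the reactant end of the path. Start at N3 and N8, the pair that has to bond: 3% into the stretch of the path in which the bonds change, the electronic energy at B3LYP-D3(BJ)/def2-SVP in the gas phase stands at 14.5 kcal/mol above the minimum at the reactant end of the path; N3-N8 is 2.43 Å long (bond order 0.10).

Now the open matters, in turn. Do the bonds change in one go or in several stages? Along the path the bonds change in one stage. Where does the transition state lie? The transition state lies at 48% of the stretch of the path in which the bonds change. And how far have the bond changes come at that point? Judged by how far the bond changes have come, the transition state is early. How high does it stand? The calculation gives a 20.7 kcal/mol barrier in electronic energy above the minimum at the reactant end of the path at B3LYP-D3(BJ)/def2-SVP in the gas phase. Set beside it is a 20.2 kcal/mol barrier in electronic energy above the minimum at the reactant end of the path at ωB97M-V/def2-TZVP//B3LYP-D3(BJ)/def2-SVP in the gas phase.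

Now N3-N8 once more: 49% into the stretch of the path in which the bonds change, the electronic energy at B3LYP-D3(BJ)/def2-SVP in the gas phase stands at 20.7 kcal/mol above the minimum at the reactant end of the path; N3-N8 is 1.96 Å long (bond order 0.47). The point at 49% of that stretch is not the path's end: its energy stands 19.2 kcal/mol above the minimum at the product end of the path. The step has a reaction energy in electronic energy between the minima at the two ends of the path at B3LYP-D3(BJ)/def2-SVP in the gas phase that comes to 1.5 kcal/mol. This step's reaction energy is better taken from ωB97M-V/def2-TZVP, which on the same geometries gives -4.0 kcal/mol. In electronic energy the step is therefore downhill, not uphill.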